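`c1ccc([C:3]#[N+:6][CH2-:9])cc1.C[CH:5]=[CH2:8]>>C[C@@H:5]1[C:3](c2ccccc2)=[N:6][CH2:9][CH2:8]1`

`c1ccc([C:3]#[N+:6][CH2-:9])cc1.N#CC[CH:5]=[CH2:8]>>N#CC[C@@H:5]1[C:3](c2ccccc2)=[N:6][CH2:9][CH2:8]1`

The two reactions shown share their class: either one, taken from left to right as drawn, is a 1,3-dipolar cycloaddition of a nitrile ylide to an alkene.

Same in both: the left-hand side holds the same nitrile ylide, with a phenyl ring on C3, C3 triple-bonded to N6, and N6 bonded to the methylene carbon C9. The formal plus charge is on N6 and the formal minus charge on C9. Its partner each time is a terminal alkene with the double bond C5-C8, where C8 is the bare methylene end and C5 carries the group.

Each right-hand side is one molecule with a five-membered ring of four carbons and one nitrogen. Going round the ring: C3, N6, C9, C8, C5, and back to C3. New on the right, in both members: C3-C5 and C9-C8. C5-C8 drops to a single bond. The carbon-nitrogen triple bond of the ylide is a double bond in the ring, and both formal charges are gone.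

The one changed group: the methyl member has a methyl group on C5, the cyanomethyl member a cyanomethyl group on C5. On the left-hand side it is on an alkene carbon; on the right-hand side it is on the ring carbon bonded to C3 and C8. Either way, it sits directly on an atom whose bonds change. In the cyanomethyl member, the cyano group has a methylene carbon between it and C5.

Lower means more negative or less positive, and a lower member is named only where the two differ by more than 1.0 kcal/mol; the same structures, those optimised in the gas phase, are used in both media; only the medium changes; the reaction energies stay electronic and at B3LYP-D3(BJ)/def2-SVP; one definition serves both members: right-hand side less left-hand side, taken between the separate, relaxed molecules of the two sides.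

The methyl member's reaction energy in the gas phase amounts to -71.5 kcal/mol, the cyanomethyl member's to -72.7 kcal/mol; the two differ by 1.2 kcal/mol, with the cyanomethyl member the lower.

For the reaction energy in a conductor-like polarizable continuum model of toluene the calculation returns -71.3 kcal/mol for the methyl member and -72.5 kcal/mol for the cyanomethyl member; the cyanomethyl member's reaction energy is the lower of the two, by 1.2 kcal/mol.

The cyanomethyl member's reaction energy less the methyl member's equals the energy of an exchange on paper, in which the cyanomethyl member's reaction runs forwards and the methyl member's backwards.

From the gas phase to the conductor-like model of toluene, +0.2 kcal/mol is the shift of the methyl member's reaction energy and +0.2 kcal/mol that of the cyanomethyl member's; the difference is -1.2 kcal/mol both times: unchanged to the tenth.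

For this class the count runs over 328 pairs, which draw on 315 reactions: a reaction energy shifts by 0.3 kcal/mol in the median, a difference by 0.2 kcal/mol (sizes only); eight in ten differences change by 0.3 kcal/mol at most; 225 pairs can be ranked in the gas phase, and in the conductor-like model of toluene the ranking is unchanged in 220, reversed in none and lost, as too close, in 5; the pairs counted for the class include this pair.

If a further pair from the class is to be judged, estimate the difference in the conductor-like model of toluene by the one in the gas phase; eight times out of ten the two lie within 0.3 kcal/mol; the lower member stays the lower in 220 of 225 pairs that can be ranked; single reaction energies are shifted more, but less than twice as much: 0.3 kcal/mol against 0.2 kcal/mol in the median; what is measured is the change of medium, not the error of the continuum model.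

In this pair the difference is the same to the tenth at both settings, within the rule's 0.3 kcal/mol; the cyanomethyl member stays the lower member, in the gas phase and in the conductor-like model of toluene.

How often such an estimate holds was counted on some computed cases of the class; for further cases it may hold less often.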